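`C[N+:4]([B-:7](F)(F)[CH2:1][C:6](c1ccco1)=[CH2:8])=[CH2:5]>>C[N:4]([B:7](F)F)[CH2:5][CH2:8][C:6](c1ccco1)=[CH2:1]`

`C[N+:4]([B-:7](F)(F)[CH2:1][C:6](c1ccccc1F)=[CH2:8])=[CH2:5]>>C[N:4]([B:7](F)F)[CH2:5][CH2:8][C:6](c1ccccc1F)=[CH2:1]`

As drawn, from left to right, either reaction is a transfer of the allyl group from boron to the imine carbon within the adduct of an allylborane with an imine, over a ring of six, giving an aminoborane.

The single change between the two structures is the group on C6. The 2-furyl member carries a furan ring there, five atoms with one oxygen, joined to C6 through the ring carbon next to that oxygen. The 2-fluorophenyl member carries a benzene ring, with a fluorine on the ring carbon next to the one joined to C6. All the other atoms are the same in both members.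

Each reactant is an overall neutral molecule with two formal charges. N4 bears a methyl group and a formal plus charge, and it is doubly bonded to the methylene carbon C5. B7 is bonded to N4 and bears two fluorines and a formal minus charge. B7 also holds the methylene carbon C1, which is joined to C6, and C6 is doubly bonded to the end methylene carbon C8.

In both members the C8-C5 bond forms and the C1-B7 bond breaks. In the same step C6-C1 rises to a double bond, while C8-C6 and N4-C5 each drop to a single bond.

C6 keeps its three neighbours and stands between C8 and C1, so the changed group sits next to the carbon that gains a bond and next to the carbon that parts from boron.

Each product is an uncharged aminoborane: N4 holds the methyl group, B7 with its two fluorines, and a chain through C5 and C8 to C6, which now ends in the methylene carbon C1.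

All barriers here are electronic energies from one level, B3LYP-D3(BJ)/def2-SVP; both members' barriers are counted from the reactant at its lowest located minimum; a gap is called only where it is larger than 1.0 kcal/mol; both media use one set of geometries, optimised in the gas phase.

For the 2-furyl member the barrier in the gas phase is 3.3 kcal/mol, for the 2-fluorophenyl member it is 4.8 kcal/mol; between the two lies a gap of 1.5 kcal/mol, the 2-furyl member being the lower.

In a conductor-like polarizable continuum model of acetonitrile one finds a barrier of 4.7 kcal/mol for the 2-furyl member and of 7.2 kcal/mol for the 2-fluorophenyl member, a gap of 2.5 kcal/mol with the 2-furyl member as the lower.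

With the change of medium the 2-furyl member's barrier moves by +1.4 kcal/mol and the 2-fluorophenyl member's by +2.4 kcal/mol; taken as the 2-fluorophenyl member's barrier less the 2-furyl member's, the gap is +1.5 kcal/mol in the gas phase and +2.5 kcal/mol in the conductor-like model of acetonitrile, a move of 1.0 kcal/mol.

With 182 pairs of 134 reactions of this class counted, by size, the median move is 2.0 kcal/mol for a barrier and 0.5 kcal/mol for a gap, and eight gaps of ten move by 1.0 kcal/mol or less; where the gap is called in the gas phase, in 117 pairs, the order holds in the conductor-like model of acetonitrile in 102, turns in none and is too close to call in 15; the class's count takes in this pair too.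

Where a further pair of the class comes in, the gap in the gas phase carries over to the conductor-like model of acetonitrile as it is, within 1.0 kcal/mol in eight cases of ten; a single barrier is another matter: its median move, 2.0 kcal/mol, is at least twice the gap's, 0.5 kcal/mol; these numbers leave aside how near the continuum model comes to the truth.

For this pair the gap's move is 1.0 kcal/mol: within the 1.0 kcal/mol that covers eight cases of ten; and the order stands: the lower barrier is the 2-furyl member's in the gas phase and in the conductor-like model of acetonitrile.

How often such an estimate holds was counted on some computed cases of the class; for further cases it may hold less often.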